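Which bonds have to be made and which broken, and between which labelled atoms, in `COC(=O)[c:1]1c(=O)o[cH:5][cH:7][cH:2]1.F[CH:9]=[CH2:6]>>COC(=O)[C@@:1]12C(=O)O[C@@H:5]([CH:7]=[CH:2]1)[CH2:6][C@H:9]2F`?

The step drawn here, read from left to right, is a Diels-Alder reaction of a 2-pyrone with an alkene.

Two bonds have to be made, C1-C9 and C5-C6, and no bond is broken outright. On the left stands the pyrone, a six-membered ring of five carbons and one oxygen. C1 carries the methyl ester group and is bonded to the ring carbonyl carbon, which is bonded in turn to the ring oxygen; that oxygen is bonded to C5. C5, C7 and C2 carry one hydrogen each. Its partner is fluoroethene, in which C9 carries the fluorine and one hydrogen, and C6 carries two hydrogens. The drawing pairs C1 with the fluorine-bearing C9, and C5 with the methylene end C6. C1-C2 drops to a single bond, C7-C5 drops to a single bond, and C9-C6 drops to a single bond, while C2-C7 rises to a double bond. On the right stands `COC(=O)[C@@:1]12[CH:2]=[CH:7][C@@H:5]([CH2:6][C@H:9]1F)OC2=O`, a bridged bicyclic lactone with C1 and C5 as bridgeheads. Three bridges of two atoms link them: C2 and C7; C9 and C6; the carbonyl carbon and the ring oxygen. C1 has four carbon neighbours. C5 has the ring oxygen, two carbons and one hydrogen. C1, C5 and C9 are drawn as stereocentres.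

A reaction energy is the difference between the separate, relaxed molecules of the two sides; the comparison is of electronic energies in the gas phase; the geometries come from B3LYP-D3(BJ)/def2-SVP and stay the same at both levels.

This step's reaction energy reads -29.0 kcal/mol at M06-2X/def2-TZVP and -32.6 kcal/mol at ωB97M-V/def2-TZVP, a shift of -3.6 kcal/mol.

Within the class, over 317 counted steps, the same change of level shifts the reaction energy by -4.1 kcal/mol in the median, by -4.7 kcal/mol to -3.5 kcal/mol in eight of ten; this step is among those counted and lies inside that span.

As to a further step of the class, take 4.1 kcal/mol off its reaction energy at M06-2X/def2-TZVP to estimate the one at ωB97M-V/def2-TZVP, with a margin of 0.6 kcal/mol, as far as that span reaches from the median; the margin tells how well the one level can stand in for the other in this class, not how accurate either is.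

This step by the rule: -29.0 kcal/mol less 4.1 kcal/mol comes to -33.1 kcal/mol, where ωB97M-V/def2-TZVP gives -32.6 kcal/mol, 0.5 kcal/mol away, inside the margin.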